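Take the bonds that have to be made and broken, and read them off the reaction as drawn: `Fc1cccc([C:3]([CH:1]=[C:6]=[O:4])=[O:10])c1.[CH:7]#[CH:9]>>Fc1cccc(-[c:3]2[cH:1][c:6](=[O:4])[cH:9][cH:7][o:10]2)c1`. Two bonds form, O10-C7 and C6-C9. And which bonds break? None breaks outright: every atom keeps the neighbours it had, and everything else that changes is the type of bond between atoms already joined. The step drawn here, read from left to right, is a [4+2] cycloaddition of an alpha-oxoketene with an alkyne to a 4H-pyran-4-one.

Now go through the partners one at a time, and keep your eye on the labels. What is the first partner? It is `Fc1cccc([C:3]([CH:1]=[C:6]=[O:4])=[O:10])c1`. Follow its chain from O10 to C3, on to C1, and on to C6. O10 is a carbonyl oxygen on C3. C3 also carries the aromatic ring, a phenyl ring with a fluorine meta to the point where C3 is attached. C1 bears one hydrogen and stands between C3 and C6. C6 is the ketene carbon, double-bonded to C1 on one side and to O4 on the other.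

What is the second partner? It is the alkyne `[CH:7]#[CH:9]`, acetylene itself. C7 and C9 are joined by a triple bond, and each bears one hydrogen and no other group.

Which ends meet? O10 of the carbonyl group goes to C7, and the ketene carbon C6 goes to C9. The product is `[O:4]=[c:6]1[cH:9][cH:7][o:10][c:3](-c2cccc(F)c2)[cH:1]1`, and you can count a six-membered ring in it with one oxygen among its atoms. Walk round that ring from O10: you pass C3, C1, C6, C9 and C7, and the new bond O10-C7 brings you home.

What has happened to the bonds that were already there? O10-C3 drops to a single bond. C1-C6 drops to a single bond as well. C3-C1 rises to a double bond. C7-C9, a triple bond in the alkyne, is drawn as a double bond in the product.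

What do the reacting atoms carry at the end? C3, next to O10, still bears the fluorophenyl group. C6, at one end of the new bond C6-C9, still bears O4 as a carbonyl oxygen. C7 and C9 each keep their hydrogen, and C1 keeps its own.

A bond's progress is the share made of its change in Wiberg bond order from end to end of the path; the energies, electronic, in the gas phase, at B3LYP-D3(BJ)/def2-SVP, count from the complex of the two partners. This step's barrier is 20.0 kcal/mol and its reaction energy -58.9 kcal/mol. The saddle point has O10-C7 at 2.18 Å (bond order 0.19) and C6-C9 at 2.08 Å (bond order 0.33). On the mean the two forming bonds have come 24% of their way at the saddle point; the 292 steps of its class computed alike show a median of 24%, eight of ten between 15% and 27%: this step lies inside that span. These steps split at their median reaction energy, -58.4 kcal/mol: the more downhill half has its saddle points at a median of 23%, the other half at 25%: in this class the bonds have come less far at the saddle points of the more downhill steps; this step is of the more downhill half. The 167 classes computed alike, cut in three by their median reaction energies: in the most downhill third (-107.9 kcal/mol to -35.0 kcal/mol) the classes' saddle points lie at a median of 26%, in the middle third at 39%, in the third at the uphill end (-7.8 kcal/mol to +38.4 kcal/mol) at 51%; this step's class, at -58.4 kcal/mol, is of the first third; for related steps textbooks know this direction, the more downhill the earlier the saddle point, as the Hammond postulate. Of every 100 steps of this step's class 0 have the bond in O10-C7's place further along at the saddle point, 65 the one in C6-C9's place, and in 35 the two are level or no call can be made; for this step no call can be made. On a next step of this step's class allow for 9 points to either side of the class's median: eight of ten or more of its steps lie within that; less far the more downhill that next step is.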